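What sits on the reacting atoms? The step as drawn is `C/[C:9](=[CH:7]\COC[CH:1]=[CH2:5])[CH:2]=[CH2:8]>>C[C:9]1=[CH:2][CH2:8][CH2:5][C@H:1]2COC[C@H:7]21`. C9 carries a methyl group. C7 and C1 each carry a methylene of the tether, whose middle atom is an ether oxygen, while C5 and C8 are methylene ends. The new bonds are C7-C1 and C8-C5. C9-C2 rises to a double bond, while C7-C9, C2-C8 and C1-C5 each drop to a single bond. The product as drawn holds a six-membered carbon ring fused to a five-membered ring that contains the oxygen.

As drawn, from left to right, this step is an intramolecular Diels-Alder reaction.

What could be foreseen from this alone? The forecaster judged the vinyl group unactivated, with no strong polarization to lower the barrier. It reasoned that the main help should come from the tether holding the partners close. The forecaster expected the main cost in forcing the diene unit into its cisoid form and folding the ether chain. The forecaster assumed that the lowest reactant minimum would be extended, and that a conformational penalty would be folded into the barrier. The forecaster expected a strongly downhill reaction, since two pi bonds would be traded for two sigma bonds. It reasoned that the methyl group on the new trisubstituted alkene would add a little driving force.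

What must be fixed before any number means anything? The level is ωB97M-V/def2-TZVP//B3LYP-D3(BJ)/def2-SVP in the gas phase, the energies are given in electronic energy and a barrier is counted from the reactant at its lowest located minimum, unless something else is named. For the bare climb, the calculation gives a 26.8 kcal/mol barrier in electronic energy above the reactant at its lowest located minimum at ωB97M-V/def2-TZVP//B3LYP-D3(BJ)/def2-SVP in the gas phase. The blind forecast of 25.0 kcal/mol for the barrier in electronic energy above the reactant at its lowest located minimum at ωB97M-V/def2-TZVP//B3LYP-D3(BJ)/def2-SVP in the gas phase proved 1.8 kcal/mol too low, which counts as a hit.

But is that the only honest figure for this saddle point? Adding zero-point energy brings a 27.1 kcal/mol barrier in electronic energy with zero-point energy above the reactant at its lowest located minimum at ωB97M-V/def2-TZVP//B3LYP-D3(BJ)/def2-SVP in the gas phase. Going from electronic energy to electronic energy with zero-point energy at B3LYP-D3(BJ)/def2-SVP in the gas phase moves the barrier, counted from the reactant at its lowest located minimum, by 0.3 kcal/mol: the two values count as about the same. Enthalpy brings a 25.9 kcal/mol barrier in enthalpy above the reactant at its lowest located minimum at ωB97M-V/def2-TZVP//B3LYP-D3(BJ)/def2-SVP in the gas phase. Going from electronic energy to enthalpy at B3LYP-D3(BJ)/def2-SVP in the gas phase moves the barrier, counted from the reactant at its lowest located minimum, by 0.9 kcal/mol: the two values count as about the same. Free energy is the next question, and the harmonic treatment answers with a 29.8 kcal/mol barrier in free energy (harmonic, 1 atm) above the reactant at its lowest located minimum at ωB97M-V/def2-TZVP//B3LYP-D3(BJ)/def2-SVP in the gas phase. Going from electronic energy to free energy (harmonic, 1 atm) at B3LYP-D3(BJ)/def2-SVP in the gas phase raises the barrier, counted from the reactant at its lowest located minimum, by 3.0 kcal/mol.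

Can soft vibrations be trusted as harmonic? The treatment of low modes after Grimme places each vibration's entropy between that of a harmonic oscillator and that of a free rotor, closer to the rotor the softer the vibration, while zero-point energy and enthalpy stay harmonic. That treatment yields a 28.7 kcal/mol barrier in free energy (low modes after Grimme, 1 atm) above the reactant at its lowest located minimum at ωB97M-V/def2-TZVP//B3LYP-D3(BJ)/def2-SVP in the gas phase. Going from electronic energy to free energy (low modes after Grimme, 1 atm) at B3LYP-D3(BJ)/def2-SVP in the gas phase raises the barrier, counted from the reactant at its lowest located minimum, by 1.9 kcal/mol.

And the standard state? The harmonic treatment in the other state yields a 29.8 kcal/mol barrier in free energy (harmonic, 1 M) above the reactant at its lowest located minimum at ωB97M-V/def2-TZVP//B3LYP-D3(BJ)/def2-SVP in the gas phase. The treatment of low modes there yields a 28.7 kcal/mol barrier in free energy (low modes after Grimme, 1 M) above the reactant at its lowest located minimum at ωB97M-V/def2-TZVP//B3LYP-D3(BJ)/def2-SVP in the gas phase.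

From where is the count made? The minimum at the reactant end of the path is a starting point of its own, and from it the saddle point shows a 23.0 kcal/mol barrier in electronic energy above the minimum at the reactant end of the path at ωB97M-V/def2-TZVP//B3LYP-D3(BJ)/def2-SVP in the gas phase.

Where does the step lead? The reaction has a -41.3 kcal/mol reaction energy in electronic energy between the reactant and the product, each at its lowest located minimum at ωB97M-V/def2-TZVP//B3LYP-D3(BJ)/def2-SVP in the gas phase. The path has a -40.4 kcal/mol reaction energy in electronic energy between the minima at the two ends of the path at ωB97M-V/def2-TZVP//B3LYP-D3(BJ)/def2-SVP in the gas phase. The geometry method yields a -37.6 kcal/mol reaction energy in electronic energy between the minima at the two ends of the path at B3LYP-D3(BJ)/def2-SVP in the gas phase. The blind forecast of -40.0 kcal/mol for the reaction energy in electronic energy between the reactant and the product, each at its lowest located minimum at ωB97M-V/def2-TZVP//B3LYP-D3(BJ)/def2-SVP in the gas phase proved 1.3 kcal/mol too high, which counts as a hit.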